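Looking at the two drawn molecules, the forecaster pictured a four-centre exchange in which a hydrogen would have to swing across a tight quadrilateral. The forecaster reasoned that the bond from carbon to hydrogen to be given up would be strong and nearly unpolarised. It reasoned that the hydrogen would have to migrate at a sharp angle while two heavy-atom bonds rearrange as well. The forecaster thought the amino groups would help only a little, and it thought that no relay or direct lone-pair attack would be open as an easier route. From that the forecaster expected a costly climb from the encounter complex. For the geometry, the forecaster expected the bond from carbon to the leaving nitrogen to be stretched beyond an ordinary single bond, and it expected the new bond from nitrogen to hydrogen to be still long. The forecaster assumed that bond making and bond breaking would each be roughly midway and that the reaction would be close to thermoneutral, so the transition state should be central.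

Now let us write the atoms on the board. In our naming, partner A is `C=[CH:1]N`, which bears C1 and H1, and partner B is `C=[C:6](N)[NH2:5]`, which bears N5 and C6. The whole step is `C=[C:6](N)[NH2:5].C=[CH:1]N>>C=[C:1](N)[C:6](=C)N.[NH3:5]`. Two bonds form, C6-C1 and N5-H1. Two bonds break, C1-H1 and C6-N5. The reacting atoms C1, H1, N5 and C6 close a ring of four atoms at the saddle point, and ammonia leaves as `N` beside the diene `C=C(N)C(=C)N`.

We start with the hydrogen. On the way in we have C1-H1 measuring 1.10 Å at the reactant end of the path, and the optimised saddle point has C1-H1 measuring 1.82 Å at the transition state. On the nitrogen side of that hydrogen we find N5-H1 measuring 1.08 Å. About this length, the forecast of 1.30 Å for N5-H1 came out 0.22 Å too long.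

Next we turn to the leaving nitrogen and its carbon. The path starts with C6-N5 measuring 1.40 Å at the reactant end of the path, and the saddle point shows C6-N5 measuring 1.52 Å at the transition state. The forecast of 1.90 Å for C6-N5 came out 0.38 Å too long. The carbon-carbon contact in the same structure is C6-C1 measuring 2.26 Å.

How far has each bond come? A word on the bookkeeping: the charges are IAO charges and the bond orders are of Wiberg's kind, in the IAO basis, at B3LYP-D3(BJ)/def2-SVP. For the hydrogen, C1-H1 stands at 86% of its change in bond order at the transition state, and N5-H1 stands at 74% of its change in bond order. For the heavy atoms, C6-C1 stands at 28% of its change in bond order, and C6-N5 stands at 23% of its change in bond order. Over the ring, on average the four forming and breaking bonds stand at 53% of their change in bond order. As to where the saddle point lies on the path, the blind forecast that the transition state would be central holds: this is a central transition state.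

That leaves the height. Our convention for the energies: the level is ωB97M-V/def2-TZVP//B3LYP-D3(BJ)/def2-SVP in the gas phase and the energies are given in electronic energy, unless something else is named; a barrier is counted from the complex of the two partners. The ends of the path are linked by a reaction energy of -2.6 kcal/mol in electronic energy between the minima at the two ends of the path at ωB97M-V/def2-TZVP//B3LYP-D3(BJ)/def2-SVP in the gas phase. Between them the calculation finds an 82.4 kcal/mol barrier in electronic energy above the complex of the two partners at ωB97M-V/def2-TZVP//B3LYP-D3(BJ)/def2-SVP in the gas phase. On that height, the blind forecast of 58.0 kcal/mol for the barrier in electronic energy above the complex of the two partners at ωB97M-V/def2-TZVP//B3LYP-D3(BJ)/def2-SVP in the gas phase came out 24.4 kcal/mol too low.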